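Let us put both reactions on the board: `O=[C:3]=[CH:2]C(F)(F)F.COC(=O)OC[CH:1]=[O:4]>>COC(=O)OC[C@@H:1]1[C@H:2](C(F)(F)F)[C:3](=O)[O:4]1` and `O=[C:3]=[CH:2]Br.COC(=O)OC[CH:1]=[O:4]>>COC(=O)OC[C@@H:1]1[C@H:2](Br)[C:3](=O)[O:4]1`. We read the aldehyde first: the same molecule in both, `COC(=O)OC[CH:1]=[O:4]`, with its carbon C1 carrying a methylene end that leads off to the carbonate. The other partner is a ketene, and the one change sits on its terminal carbon C2: a trifluoromethyl group in one member, a bromo group in the other. That group stands directly on an atom that takes a new bond. C2-C1 forms, C3-O4 forms, and C2-C3 and C1-O4 each drop to a single bond. The drawn product has a four-membered ring.

The forecaster reasoned that the barrier should fall when the group on C2 makes C3 more electrophilic. It reasoned that the bromo group would push lone-pair density back into the ketene and blunt C3. The forecaster argued that the trifluoromethyl group would withdraw with no such back-donation. The forecaster expected the trifluoromethyl member to have the lower barrier, and it guessed the gap by which that member would lie below the other.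

The level is ωB97M-V/def2-TZVP//B3LYP-D3(BJ)/def2-SVP in the gas phase and the energies are given in electronic energy, unless something else is named; a barrier is counted from the separated molecules. The blind forecast that the trifluoromethyl member would have the lower barrier does not hold: the barrier in electronic energy above the separated molecules at ωB97M-V/def2-TZVP//B3LYP-D3(BJ)/def2-SVP in the gas phase for the trifluoromethyl member, 24.9 kcal/mol, is higher than that for the bromo member, 18.7 kcal/mol. On the margin, the blind forecast of 2.0 kcal/mol for the gap by which the trifluoromethyl member would lie below the other, both barriers taken in electronic energy above the separated molecules at ωB97M-V/def2-TZVP//B3LYP-D3(BJ)/def2-SVP in the gas phase, came out 8.2 kcal/mol too large. In the calculation, the barrier in electronic energy above the separated molecules at ωB97M-V/def2-TZVP//B3LYP-D3(BJ)/def2-SVP in the gas phase of the trifluoromethyl member lies 6.2 kcal/mol above that of the bromo member.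

Now we go to the transition states and take stock of the reacting atoms. The bond orders are of Wiberg's kind, in the IAO basis and the charges are IAO charges, at B3LYP-D3(BJ)/def2-SVP. The transition state is early in both members. The two members are about the same in the mean share of their change in bond order that the two forming bonds have made, the charge on C2, the charge on C3 and the synchronicity, all at the transition state.

We look next at the two atoms of the aldehyde carbonyl. The charge on O4 at the transition state of the trifluoromethyl member, -0.41 e, is more positive than that at the transition state of the bromo member, -0.44 e. On the carbon end of that carbonyl we find C1 with a charge of 0.25 e at the transition state of the trifluoromethyl member and C1 with a charge of 0.23 e at the transition state of the bromo member.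

Where does the step end once the ring has closed? The reaction energy in electronic energy between the separate, relaxed molecules of the two sides at ωB97M-V/def2-TZVP//B3LYP-D3(BJ)/def2-SVP in the gas phase for the bromo member, -37.0 kcal/mol, is lower than that for the trifluoromethyl member, -31.9 kcal/mol.

One more pair of barriers goes on the board. The barrier in electronic energy above the separated molecules at B3LYP-D3(BJ)/def2-SVP in the gas phase for the trifluoromethyl member, 20.2 kcal/mol, is higher than that for the bromo member, 14.8 kcal/mol.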